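`[Pd+:4](<-[OH:6][B-:2]1(OCCO1)[c:5]1ccc(F)cc1)([c:3]1cscc1[C@H](c1c[nH]cn1)C)<-[P:1](C(C)(C)C)(c1c(-c2ccccc2)cccc1)C(C)(C)C`

On both sides of the step Pd4 keeps the phosphine through P1, the thiophene ring through C3 and the hydroxyl oxygen O6, while O6 stays on B2. The side chain on the thiophene, a stereocentre bearing a methyl group and an imidazole ring, rides along untouched, as does the ethanediol ring on B2. The whole event is written `[Pd+:4](<-[OH:6][B-:2]1(OCCO1)[c:5]1ccc(F)cc1)([c:3]1cscc1[C@H](c1c[nH]cn1)C)<-[P:1](C(C)(C)C)(c1c(-c2ccccc2)cccc1)C(C)(C)C>>[Pd:4](<-[OH:6][B:2]1OCCO1)([c:3]1cscc1[C@H](c1nc[nH]c1)C)(<-[P:1](C(C)(C)C)(c1ccccc1-c1ccccc1)C(C)(C)C)[c:5]1ccc(cc1)F`. The step is a transmetalation from boron to palladium. At the start B2 carries O6, both oxygens of the ethanediol ring and C5 of a para-fluorophenyl ring, and the drawing marks B2 negative and Pd4 positive. Pd4-C5 forms and C5-B2 breaks, and both charges vanish from the drawing. The para-fluorophenyl ring is therefore the only group that changes its owner, and O6 links the two centres throughout. P1 belongs to biphenylyl di-tert-butylphosphine. A neural network potential named OrbMol v2 gave both energies and geometries.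

The drawing leaves several matters open. Is the site that receives the aryl ring vacant when the step begins? At the start C5 is bound to B2 and already reaches the fourth site on Pd4. How are the groups arranged round the metal as the ring crosses? Around Pd4, C5 faces P1 and O6 faces C3 at the transition state. The angle P1-Pd4-C5 is 171° in the transition state and 177° after the step. How far along is each of the two changing bonds at the saddle point? Pd4-C5 is 2.36 Å before the step, 2.16 Å in the transition state and 2.03 Å after the step. C5-B2 moves from 1.64 Å before the step to 1.95 Å in the transition structure. Do the spectator bonds to the metal take part? Before the step Pd4-C3 is 1.99 Å, at the transition state 1.98 Å, after the step 1.98 Å. Pd4-O6 is 2.12 Å before the step and 2.17 Å in the transition structure. What becomes of the shape at B2 as it gives up its carbon? The total of the angles between the oxygens at B2 reads 340° at the saddle, against 325° before the step and 360° after the step. The potential imitates ωB97M-V with def2-TZVPD.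

With the shape at the three points in hand, one question remains: what does the crossing cost, and what does it return? The scale is gas-phase electronic energy, from the first minimum. The forward crossing meets a barrier of 6.8 kcal/mol. The path began from one initial conformer. The end lies 7.8 kcal/mol below the start, which leaves 14.6 kcal/mol for the reverse step. The account stops with the palladium complex drawn on the right of the step, its hydroxyl boron fragment still attached through O6. No further arrangement of the groups round palladium was computed.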